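`COc1ccccc1[C:4]1=[C:5](C#N)[C@H:3]2O[C@@H:8]1[CH:6]=[CH:7]2>>COc1ccccc1[C:4]#[C:5]C#N.o1[cH:3][cH:7][cH:6][cH:8]1`

`CC(C)(C)[C:4]1=[C:5](C#N)[C@@H:3]2O[C@H:8]1[CH:6]=[CH:7]2>>CC(C)(C)[C:4]#[C:5]C#N.o1[cH:3][cH:7][cH:6][cH:8]1`

Each of the two reactions drawn here, read from left to right, is a retro-Diels-Alder loss of an alkyne from a 7-oxanorbornadiene to a furan.

What stays the same in both reactions is the skeleton of the reactant: a six-membered carbocycle spanned by a bridging oxygen atom. In the 2-methoxyphenyl member and the tert-butyl member alike, this oxygen links the bridgehead carbons C3 and C8, each of which carries one hydrogen. C3 is also bonded to C5 and C7, and C8 to C4 and C6. The skeleton holds two carbon-carbon double bonds, C4-C5 and C7-C6, and C5 bears a cyano group. In both members C3-C5 and C8-C4 break, and no bond forms between atoms that were unbonded. C3-C7 and C6-C8 rise to double bonds, while C7-C6 drops to a single bond. C4-C5, double in the reactant, is triple in the alkyne. The oxygen stays bonded to C3 and C8, and these atoms leave with C7 and C6 as furan, the product common to both members. The second product is an alkyne with the cyano group on C5.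

One group differs, the group on C4. In the 2-methoxyphenyl member it is a benzene ring with a methoxy group on the ring carbon next to the point of attachment. In the tert-butyl member it is a carbon bearing three methyl groups. Either way the group sits directly on a reacting atom: C4 loses C8-C4 and keeps the group in the alkyne.

At 1.0 kcal/mol or less a gap counts as too close to call; the zero of both barriers is the reactant at its lowest located minimum; the numbers compared are electronic energies in the gas phase; one set of geometries, from B3LYP-D3(BJ)/def2-SVP, serves both levels.

The 2-methoxyphenyl member's barrier stands at 36.2 kcal/mol and the tert-butyl member's at 34.8 kcal/mol at M06-2X/def2-TZVP; between the two lies a gap of 1.4 kcal/mol, the tert-butyl member being the lower.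

For the 2-methoxyphenyl member the barrier at ωB97M-V/def2-TZVP is 40.5 kcal/mol, for the tert-butyl member it is 39.0 kcal/mol, a gap of 1.5 kcal/mol with the tert-butyl member as the lower.

Between M06-2X/def2-TZVP and ωB97M-V/def2-TZVP the two barriers move by +4.3 kcal/mol (the 2-methoxyphenyl member) and +4.2 kcal/mol (the tert-butyl member): the gap (the tert-butyl member's barrier less the 2-methoxyphenyl member's) goes from -1.4 kcal/mol to -1.5 kcal/mol and so moves by 0.1 kcal/mol.

Among 202 counted pairs that 157 reactions of the class form, a single barrier moves by a median of 3.9 kcal/mol, the gap of a pair by a median of 0.2 kcal/mol, signs left aside; eight of ten gaps keep within 0.4 kcal/mol; the order that is called at M06-2X/def2-TZVP, in 83 pairs, stands at ωB97M-V/def2-TZVP in 77, is turned round in none and is too close to call in 6; this pair is one of those counted.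

With a further pair of the class in view, take the gap at M06-2X/def2-TZVP as the estimate of the gap at ωB97M-V/def2-TZVP, usually to within 0.4 kcal/mol; against a gap's 0.2 kcal/mol, a barrier's own median move is 3.9 kcal/mol: twice as much or more; these numbers are on the change of level alone, not on how true either level is.

The gap of this pair moves by 0.1 kcal/mol, which lies within the 0.4 kcal/mol of eight in ten; the tert-butyl member has the lower barrier at M06-2X/def2-TZVP and at ωB97M-V/def2-TZVP alike: the order holds.

How often such an estimate holds was counted on some computed cases of the class; for further cases it may hold less often.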